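Let us put the structure on the board and read it slowly. In `C[C@:5]1(c2ccco2)[CH:2]=[CH:9][C:4]1=O` there is a four-membered ring of carbon atoms, and with labels it runs C5, C2, C9, C4 and closes back on C5. C5 carries no hydrogen: it holds a methyl group and a furan ring, attached through the furan carbon next to the furan oxygen. C4 is the carbonyl carbon, bonded to C5 and to C9, and it carries the oxygen. C2 and C9 each carry one hydrogen, and the ring double bond joins them. So the atom with the two substituents and the atom with the oxygen stand next to each other in the ring.

We write the step with its labels: `C[C@:5]1(c2ccco2)[CH:2]=[CH:9][C:4]1=O>>C/[C:5](c1ccco1)=[CH:2]\[CH:9]=[C:4]=O`. The step drawn here, read from left to right, is an electrocyclic ring opening of a cyclobutenone to a vinylketene. On the drawing C4-C5 breaks. C4-C9 rises to a double bond, C2-C5 rises to a double bond, and C9-C2 drops to a single bond. On the right of the arrow C5 still holds the methyl group and the furan ring, C4 still holds its oxygen, and the four atoms now stand in an open chain.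

Two conventions come in now. The bond orders are of Wiberg's kind, in the IAO basis. Barriers are counted from the minimum at the reactant end of the path; unless something else is named they are given in electronic energy, in the gas phase, at B3LYP-D3(BJ)/def2-SVP.

The path runs in one stage. Our eye stays on C4-C5, the bond between the atom with the two substituents and the atom with the oxygen. We read C4-C5 at this point: 4% of the way along the stretch of the path in which the bonds change the electronic energy at B3LYP-D3(BJ)/def2-SVP in the gas phase lies 5.3 kcal/mol above the minimum at the reactant end of the path; C4-C5 measures 1.68 Å (bond order 0.80).

Where along the stretch does C4-C5 reach the midpoint of its change? C4-C5 has made half of its change by 54% of the stretch of the path in which the bonds change.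

And where does the transition state lie? The transition state comes at 61% of that stretch, and judged by how far the bond changes have come, the transition state is late.

How high does the path climb to reach it? The calculation gives a 20.8 kcal/mol barrier in electronic energy above the minimum at the reactant end of the path at B3LYP-D3(BJ)/def2-SVP in the gas phase. Beside it stands a 26.3 kcal/mol barrier in electronic energy above the minimum at the reactant end of the path at ωB97M-V/def2-TZVP//B3LYP-D3(BJ)/def2-SVP in the gas phase.

Then C4-C5 again: 97% of the way along the stretch of the path in which the bonds change the electronic energy at B3LYP-D3(BJ)/def2-SVP in the gas phase lies 11.1 kcal/mol above the minimum at the reactant end of the path; C4-C5 measures 2.45 Å (bond order 0.11).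

The path goes on beyond the point at 97% of that stretch: the energy there is still 21.9 kcal/mol above the minimum at the product end of the path. The step has a reaction energy in electronic energy between the minima at the two ends of the path at B3LYP-D3(BJ)/def2-SVP in the gas phase that comes to -10.8 kcal/mol.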